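I start from the drawing: `[CH2:4]=[CH:3][CH:6]=[O:5].CS/[CH:8]=[CH:9]/C>>CS[C@H:8]1[O:5][CH:6]=[CH:3][CH2:4][C@@H:9]1C`. A methylthio group stands on C8. A methyl group stands on C9. On the other partner, C4 is a methylene end bonded to C3, and C3 is bonded to C6, which carries O5. I read off what must change. C4-C9 forms. O5-C8 forms. C3-C6 rises to a double bond. C4-C3 drops to a single bond, C6-O5 drops to a single bond, and C9-C8 drops to a single bond. That leaves a drawn product with a ring of six atoms, O5 among them.

As drawn, from left to right, this step is a hetero-Diels-Alder reaction of a heterodiene with an alkene. The donor group on the alkene sits under the heterodiene's two inner atoms, and the group on the alkene's other carbon points away from them.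

At the saddle point the reacting atoms form a ring of six atoms, and its shape is exo with respect to the methyl group on C9. The saddle point and the minima on both sides were optimised at B3LYP-D3(BJ)/def2-SVP in the gas phase. Every other level is a single point on those geometries. I have two questions. How far does each other level shift the barrier? How high is the barrier at each level?

I fix the setting now. The setting, unless another is named: electronic energy, B3LYP-D3(BJ)/def2-SVP, the gas phase, with a barrier measured from the separated molecules.

I start with the level that changes only the basis set. In electronic energy in the gas phase, the change from B3LYP-D3(BJ)/def2-SVP to B3LYP-D3(BJ)/6-31G(d)//B3LYP-D3(BJ)/def2-SVP raises the barrier, counted from the separated molecules, by 1.6 kcal/mol. Next I take a level with another name in both parts. In electronic energy in the gas phase, the change from B3LYP-D3(BJ)/def2-SVP to M06-2X/6-311+G(d,p)//B3LYP-D3(BJ)/def2-SVP raises the barrier, counted from the separated molecules, by 5.2 kcal/mol. I go on to the third level. In electronic energy in the gas phase, the change from B3LYP-D3(BJ)/def2-SVP to PBE0-D3(BJ)/def2-TZVP//B3LYP-D3(BJ)/def2-SVP moves the barrier, counted from the separated molecules, by 0.2 kcal/mol: the two values count as about the same. One level remains. In electronic energy in the gas phase, the change from B3LYP-D3(BJ)/def2-SVP to ωB97X-D/def2-TZVP//B3LYP-D3(BJ)/def2-SVP raises the barrier, counted from the separated molecules, by 8.0 kcal/mol.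

The shifts are done, and I turn to the barriers themselves, in the same order. Level after level on the same structures (the saddle point and the minima on both sides, from B3LYP-D3(BJ)/def2-SVP), the barrier in electronic energy above the separated molecules in the gas phase reads 8.8 kcal/mol at B3LYP-D3(BJ)/def2-SVP, 10.4 kcal/mol at B3LYP-D3(BJ)/6-31G(d), 14.0 kcal/mol at M06-2X/6-311+G(d,p), 9.0 kcal/mol at PBE0-D3(BJ)/def2-TZVP and 16.8 kcal/mol at ωB97X-D/def2-TZVP.

Now I look at the other end of the path, with the product and the reactants as separate molecules. What is the reaction energy at each level? I begin at the geometry's own level, with a -32.2 kcal/mol reaction energy between the separate, relaxed molecules of the two sides, in electronic energy at B3LYP-D3(BJ)/def2-SVP in the gas phase. Next I write down a -31.1 kcal/mol reaction energy between the separate, relaxed molecules of the two sides, in electronic energy at B3LYP-D3(BJ)/6-31G(d)//B3LYP-D3(BJ)/def2-SVP in the gas phase. Then comes a -33.9 kcal/mol reaction energy between the separate, relaxed molecules of the two sides, in electronic energy at M06-2X/6-311+G(d,p)//B3LYP-D3(BJ)/def2-SVP in the gas phase. After that I note a -34.2 kcal/mol reaction energy between the separate, relaxed molecules of the two sides, in electronic energy at PBE0-D3(BJ)/def2-TZVP//B3LYP-D3(BJ)/def2-SVP in the gas phase. The list closes with a -29.3 kcal/mol reaction energy between the separate, relaxed molecules of the two sides, in electronic energy at ωB97X-D/def2-TZVP//B3LYP-D3(BJ)/def2-SVP in the gas phase.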